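Which bonds have to be made and which broken in `COC(=O)C[N:1]=[N+:8]=[N-:5].c1cc([C:7]#[CH:6])ccn1>>COC(=O)C[n:1]1[n:8][n:5][cH:6][c:7]1-c1ccncc1`? As drawn, from left to right, this step is a 1,3-dipolar cycloaddition of an azide to an alkyne. You need two new bonds, N1-C7 and N5-C6, and the drawing marks none as broken outright. What are the two molecules? On the left you have an azide: a chain of three nitrogens, N1, N8 and N5, with a formal plus charge on N8 and a formal minus charge on N5. Its N1 carries a methylene carbon, and that carbon carries a methyl ester group. On the right you have a terminal alkyne on a pyridine ring: C7 and C6 share the triple bond, C6 bears a hydrogen, and C7 is joined to the ring carbon opposite the pyridine nitrogen. Which end of the azide meets which end of the alkyne? Look at the labels: N1, the nitrogen with the substituent, bonds to C7, the carbon with the pyridine ring, and the terminal N5 bonds to C6, the carbon with the hydrogen. In the product you read a five-membered ring of N1, N8, N5, C6 and C7, with the two substituents on the neighbouring ring atoms N1 and C7. What becomes of C7-C6? Drawn as a triple bond in the alkyne, it is a ring bond in the product. One level serves throughout, B3LYP-D3(BJ)/def2-SVP, and the energies are electronic; as its zero a barrier has the separated molecules; the geometries are those optimised in the gas phase, and a solvent model enters by single-point energies on them. For this step a barrier of 11.8 kcal/mol in the gas phase stands beside one of 13.1 kcal/mol in a conductor-like polarizable continuum model of toluene; that makes a shift of +1.3 kcal/mol. Taking the 486 counted steps of the class together, the shifts centre on a median of +1.1 kcal/mol, with eight of ten inside +0.6 kcal/mol to +1.7 kcal/mol; this step, itself counted, lies within that span. As for a further step of this class, add 1.1 kcal/mol to its barrier in the gas phase to estimate the one in the conductor-like model of toluene; the margin on that is 0.6 kcal/mol, the farthest that the span runs from its median; the margin is as wide as the shift scatters in the class and says nothing of a model's accuracy; at 0.6 kcal/mol the margin is over half of the median's 1.1 kcal/mol: the rule says which way the barrier shifts rather than how far. With this step's own numbers the rule reads 11.8 kcal/mol plus 1.1 kcal/mol, or 12.9 kcal/mol; computed in the conductor-like model of toluene, the barrier is 13.1 kcal/mol; the two lie 0.2 kcal/mol apart, inside the margin; with nothing added the gap would be 1.3 kcal/mol. This step's gas-phase barrier is better taken from ωB97M-V/def2-TZVP, which on the same geometries gives 19.1 kcal/mol.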